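`N#CC[C@H:6]1C[NH:1]1`

C6, one of the two reacting heavy atoms, carries a hydrogen, H6, and a cyanomethyl group, and it is bonded directly to the other, N1, which carries one hydrogen of its own. The step is drawn as `N#CC[C@H:6]1C[NH:1]1>>N#CC[C-:6]1C[NH2+:1]1`. The bonds that change in this step: a hydrogen-nitrogen bond forms and a carbon-hydrogen bond breaks; the members of its class, steps that start from one molecule, drawn from two public data sets and recomputed here, share this pattern. The sorting looks at the changing bonds and at which of them share an atom, at nothing beyond in the molecule; the members hold up to 9 non-hydrogen atoms.

The reactant `N#CC[C@H:6]1C[NH:1]1` is an aziridine, a saturated three-membered ring of one nitrogen and two carbons. The remaining ring member is an unsubstituted methylene carbon, bonded to both C6 and N1. Within the cyanomethyl group, a methylene carbon links C6 to the carbon of the cyano group. C6 is drawn with a defined configuration, its four neighbours being H6, N1, the ring methylene carbon and the side-chain methylene carbon. Both C6 and N1 are formally neutral in the reactant. The C6-H6 bond breaks and the N1-H6 bond forms, so H6 ends on the ring atom next to the one that held it in the reactant. In the product `N#CC[C-:6]1C[NH2+:1]1`, N1 bears two hydrogens and a formal positive charge, and C6 bears a formal negative charge.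

In this class one molecule passes through the saddle point; its barriers here are measured from the minimum at the reactant end of the path, at B3LYP-D3(BJ)/def2-SVP, on that level's own geometries and harmonic frequencies, the gas ideal at 1 atm, 298.15 K. A free energy of activation holds more than the electronic barrier: the changes in zero-point energy and thermal enthalpy, and the entropy change times minus the temperature. This step has an electronic barrier of 76.3 kcal/mol; in free energy it stands at 72.5 kcal/mol: a correction of -3.8 kcal/mol. By itself the entropy term is -0.3 kcal/mol: on one molecule's way to the saddle point, translation and nearly all rotation stay as they were. 197 of this class's steps give a median correction of -3.7 kcal/mol; their middle four fifths span -4.4 kcal/mol to -3.0 kcal/mol; the step told here lies inside that range. For a further step of the class: its electronic barrier less 3.7 kcal/mol, margin 0.7 kcal/mol: enough in at least four of five counted steps. 76.3 kcal/mol less 3.7 kcal/mol leaves 72.6 kcal/mol; computed: 72.5 kcal/mol; the gap, 0.1 kcal/mol, lies inside the margin.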